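The five-membered ring ketone `O=C1CC[CH:4]=[C:9]1Br` holds the double bond C4-C9. Bromine sits on C9, and C9 is also bonded to the ketone carbon, while C4 carries a hydrogen and a ring methylene. The peracid `[O:1]=[C:2]([O:10][OH:3])C1CC1` has its cyclopropyl group on C2. C2 carries O1 and O10, O10 is bonded to O3, and O3 to H3. In the other member, the peracid `O=C(OO)c1cccc([N+](=O)[O-])c1` has a 3-nitrophenyl group at that same place. The reaction as drawn is `O=C1CC[CH:4]=[C:9]1Br.C1CC1[C:2](=[O:1])[O:10][OH:3]>>O=C1CC[C@@H:4]2[C@@:9]1(Br)[O:3]2.C1CC1[C:2]([OH:1])=[O:10]`. C4-O3, C9-O3 and H3-O1 form, and O3-H3 and O3-O10 break. The changed group therefore stands on C2, which is no end of a bond that forms or breaks but is bonded to O10, an end of one.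

What should the change do? The forecaster reasoned that the 3-nitrophenyl group would pull on electrons through induction and across its ring, that the departing fragment would lie lower in energy, and that O3 would accept electrons from the alkene more readily. The cyclopropyl group was expected to be a mild donor through its bent bonds. The forecaster expected the 3-nitrophenyl member to have the lower barrier. The forecaster reasoned that the effect would stay limited because C2 and O10 would separate the group from the reacting centres.

Energies are given in electronic energy at ωB97M-V/def2-TZVP//B3LYP-D3(BJ)/def2-SVP in the gas phase and a barrier is counted from the separated molecules, unless something else is named. The blind forecast that the 3-nitrophenyl member would have the lower barrier holds: the barrier in electronic energy above the separated molecules at ωB97M-V/def2-TZVP//B3LYP-D3(BJ)/def2-SVP in the gas phase for the 3-nitrophenyl member, 26.1 kcal/mol, is lower than that for the cyclopropyl member, 28.5 kcal/mol. On the size of the effect, the blind forecast of 2.5 kcal/mol for the gap by which the 3-nitrophenyl member would lie below the other, both barriers taken in electronic energy above the separated molecules at ωB97M-V/def2-TZVP//B3LYP-D3(BJ)/def2-SVP in the gas phase, came out 0.1 kcal/mol too large, which counts as a hit. In the calculation, the barrier in electronic energy above the separated molecules at ωB97M-V/def2-TZVP//B3LYP-D3(BJ)/def2-SVP in the gas phase of the 3-nitrophenyl member lies 2.4 kcal/mol below that of the cyclopropyl member.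

How do the bonds stand at the saddle point? The bond orders are of Wiberg's kind, in the IAO basis, at B3LYP-D3(BJ)/def2-SVP. The bond to ask about now is O3-O10, whose O10 is bonded to C2. The cyclopropyl member shows 1.84 Å for C4-O3 and 2.31 Å for C9-O3 and 1.63 Å for H3-O1 and 1.01 Å for O3-H3 and 1.82 Å for O3-O10 at the transition state of the cyclopropyl member. The 3-nitrophenyl member shows 1.89 Å for C4-O3 and 2.29 Å for C9-O3 and 1.64 Å for H3-O1 and 1.01 Å for O3-H3 and 1.82 Å for O3-O10 at the transition state of the 3-nitrophenyl member. The two members are about the same in the C9-O3 distance, the H3-O1 distance, the O3-H3 distance, the O3-O10 distance, the mean share of their change in bond order that the several forming and breaking bonds have made and the synchronicity, all at the transition state. The remaining bond is C4-O3, and C4-O3 at the transition state of the 3-nitrophenyl member, 1.89 Å, is longer than that bond at the transition state of the cyclopropyl member, 1.84 Å.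

Within each member, how do the bonds to O3 compare? At the transition state of the cyclopropyl member, C9-O3 is less advanced than C4-O3, and C4-O3 and O3-O10 are about equally far along at the transition state of the cyclopropyl member. At the transition state of the 3-nitrophenyl member, C4-O3 is further along than C9-O3, and at the transition state of the 3-nitrophenyl member, O3-O10 and C4-O3 are about equally far along. For the moving hydrogen, at the transition state of the cyclopropyl member, H3-O1 and O3-H3 are about equally far along, and at the transition state of the 3-nitrophenyl member, H3-O1 and O3-H3 are about equally far along. On the place of the saddle point along the path, the transition state is early in both members.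

Where does the step end? The reaction energy in electronic energy between the separate, relaxed molecules of the two sides at ωB97M-V/def2-TZVP//B3LYP-D3(BJ)/def2-SVP in the gas phase for the 3-nitrophenyl member, -46.8 kcal/mol, is lower than that for the cyclopropyl member, -45.1 kcal/mol. Finally, with the method used for the geometries, the barrier in electronic energy above the separated molecules at B3LYP-D3(BJ)/def2-SVP in the gas phase for the 3-nitrophenyl member, 13.0 kcal/mol, is lower than that for the cyclopropyl member, 14.3 kcal/mol.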